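`Clc1ccc(/[CH:6]=[S+:5]/[O-:7])cc1.CS[C:8]#[C:9]C`

Start with the groups. One partner has a carbon, C6, that carries one hydrogen and a phenyl ring with chlorine at the para position. C6 is double-bonded to sulfur, S5, and S5 carries oxygen, O7; S5 is drawn with a formal plus charge and O7 with a formal minus charge. The other partner is an alkyne, with C8 triple-bonded to C9. C8 carries a methylthio group and C9 carries a methyl group, and neither alkyne carbon has a hydrogen on it.

As drawn, the reaction is `Clc1ccc(/[CH:6]=[S+:5]/[O-:7])cc1.CS[C:8]#[C:9]C>>CS[C:8]1=[C:9](C)[C@H:6](c2ccc(Cl)cc2)[S:5][O:7]1`.

Now read across the arrow. C6-C9 forms, and O7-C8 forms. The chain C6, S5, O7 thus bridges the two alkyne carbons, its carbon end going to the carbon with the methyl group and its oxygen end going to the carbon with the methylthio group. C6-S5 drops to a single bond, and C9-C8 drops to a double bond. O7-S5 is drawn as a single bond on both sides of the arrow. The formal charges on S5 and O7 are gone from the drawn product.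

The product has a five-membered ring, running C8, C9, C6, S5, O7 and back to C8. S5 now has two ring neighbours, C6 and O7. C8 keeps its methylthio group and also bears the ring oxygen, while C9 keeps its methyl group and sits next to C6. C6 keeps its hydrogen and its chlorophenyl ring and is drawn as a stereocentre. Nothing leaves, and every atom of both partners ends up in the product.

At the transition state the reacting atoms form a ring of five atoms. How high is the barrier to this step?

Each number in a solvent rests on single points at the gas-phase geometries, in electronic energy at B3LYP-D3(BJ)/def2-SVP, and is set against the gas phase; the barrier is counted from the complex of the two partners; up to 0.5 kcal/mol counts as about the same.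

For this step the calculation finds a barrier of 18.1 kcal/mol in the gas phase.

Acetonitrile raises the barrier by 0.6 kcal/mol in the conductor-like model and raises it by 0.4 kcal/mol in SMD: the second counts as about the same as in the gas phase.

Toluene raises the barrier by 0.4 kcal/mol in the conductor-like model and raises it by 0.2 kcal/mol in SMD: both count as about the same as in the gas phase.

Acetonitrile and toluene leave the barrier about where the other does, 0.2 kcal/mol apart, both in the conductor-like model.

Charges are IAO charges.

The labelled atoms are C6, S5 and O7 of one partner and C8 and C9 of the other, where C6-C9 and O7-C8 are the new bonds, C6-S5 drops to a single bond, C9-C8 drops to a double bond, and O7-S5 stays drawn as a single bond.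

The labelled atoms bear 0.35 e less charge, whatever its sign, at the transition state than at the reactant end of the path.

Take 100 steps computed alike whose labelled atoms bear over 0.10 e less charge, signs aside, at the transition state: acetonitrile in the conductor-like model lowers the barrier in 31 of them, leaves it about the same in 35 and raises it in 34; this step is among the 34 with the higher barrier; in SMD acetonitrile leaves this step's barrier about the same. With the geometries unchanged, a better level, ωB97M-V/def2-TZVP, gives this step a gas-phase barrier of 25.5 kcal/mol.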